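The forecaster thought first of a shift in which six carbons act as one ring. The starting diene is `CC[C@@H:7]([CH2:2][CH:9]=[CH2:8])[CH:6]=[CH2:4]`, and the drawn product is `CC/[CH:7]=[CH:6]/[CH2:4][CH2:8][CH:9]=[CH2:2]`. C7 carries the ethyl group and is joined to the methylene carbon C2. C8 and C4 are the two terminal alkene carbons.

What has to happen can be read from the two drawings. C2-C7 breaks. C8-C4 forms. C9-C2 rises to a double bond, and C7-C6 rises to a double bond. C8-C9 drops to a single bond, and C6-C4 drops to a single bond. The six reacting atoms close a ring at the transition state, and the path considered here is the boat.

How high should the barrier be? The forecaster reasoned that the two allyl parts would lie eclipsed in the boat. It reasoned that their central carbons would come close and repel each other, so that the boat should cost more than a chair. The forecaster thought that the ethyl group on C7 would weaken the breaking bond a little by supporting the allylic character that develops there. It expected the gain from placing the ethyl group on an internal double bond to help as well. From these thoughts the forecaster guessed its barrier.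

How long should the two partial bonds be? The forecaster expected both to be stretched beyond what a chair would show. It reasoned that the breaking bond should be the longer of the two, since the substituted carbon C7 would carry radical or allylic character more readily.

Where on the path should the transition state lie? The forecaster pictured both bonds as roughly midway in their change. It pictured the pi electrons as spread evenly over both allyl parts, so it expected a central transition state.

Now the geometry from the calculation. The breaking bond begins with a C2-C7 distance of 1.55 Å at the reactant end of the path, and the new bond ends with a C8-C4 distance of 1.55 Å at the product end of the path. At the saddle point the calculation gives lengths of 2.26 Å for C8-C4 and 2.25 Å for C2-C7 at the transition state. The structure has a single imaginary frequency of 494i cm-1, and in that motion C8-C4 makes up 53% of the stretching of the two forming and breaking bonds in the imaginary mode.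

How far have the bonds changed there? For what comes next, charges are IAO charges and bond orders are Wiberg bond orders in the IAO basis, at B3LYP-D3(BJ)/def2-SVP. The calculation gives a C8-C4 bond order of 0.37 at the transition state and a C2-C7 bond order of 0.38. Of the four bonds inside the allyl parts, the calculation gives a C9-C2 bond order of 1.47, a C7-C6 bond order of 1.44 and a C8-C9 bond order of 1.49. The fourth shows a C6-C4 bond order of 1.50. By the measure of progress, on average the two forming and breaking bonds stand at 49% of their change in bond order. As for the course of the change, along the path the bonds change in one stage.

Do the charges move? On the two carbons that join, the calculation gives a charge of -0.27 e on C8 at the transition state and a charge of -0.27 e on C4. On the two carbons that part, it gives a charge of -0.28 e on C2 and a charge of -0.10 e on C7.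

Now the energies can be put. For these, the level is PBE0-D3(BJ)/def2-TZVP//B3LYP-D3(BJ)/def2-SVP in the gas phase and the energies are given in free energy (harmonic, 1 atm), unless something else is named; a barrier is counted from the minimum at the reactant end of the path. The calculation gives a barrier of 41.2 kcal/mol in free energy (harmonic, 1 atm) above the minimum at the reactant end of the path at PBE0-D3(BJ)/def2-TZVP//B3LYP-D3(BJ)/def2-SVP in the gas phase. For the whole step it gives a reaction energy of -2.8 kcal/mol in free energy (harmonic, 1 atm) between the minima at the two ends of the path at PBE0-D3(BJ)/def2-TZVP//B3LYP-D3(BJ)/def2-SVP in the gas phase.

The guesses can now be taken one at a time. On the height of the climb: the blind forecast of 40.0 kcal/mol for the barrier in free energy (harmonic, 1 atm) above the minimum at the reactant end of the path at PBE0-D3(BJ)/def2-TZVP//B3LYP-D3(BJ)/def2-SVP in the gas phase came out 1.2 kcal/mol too low, which counts as a hit. On the new bond: the blind forecast of 2.10 Å for C8-C4 at the transition state came out 0.16 Å too short. On the bond that is given up: the forecast of 2.20 Å for C2-C7 came out 0.05 Å too short, which counts as a hit. On the place of the saddle point along the path: the blind forecast that the transition state would be central holds: this is a central transition state.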